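Seeing `CC(=O)[C:2]#[N+:6][N-:4]C.C[C:7](C1CC1)=[CH2:3]>>CC(=O)[C:2]1=[N:6][N:4](C)[C@:7](C)(C2CC2)[CH2:3]1`, the forecaster thought that the substitution pattern would decide how the new bonds form. As drawn, from left to right, this step is a 1,3-dipolar cycloaddition of a nitrile imine to an alkene. Partner A is `C[N-:4][N+:6]#[C:2]C(C)=O`, which bears C2, N4 and N6, and partner B is `[CH2:3]=[C:7](C)C1CC1`, which bears C3 and C7. Reading the drawing: C2 bears the acetyl group and N4 a methyl group. C3 is a methylene end, and C7 carries a methyl and a cyclopropyl group. Two bonds form, C2-C3 and N4-C7, and a five-membered ring closes.

The forecaster reasoned that the acetyl group would make C2 the electrophilic end of partner A. It reasoned that C3 should be the nucleophilic end of partner B. The forecaster expected C2-C3 to lead at the transition state. It thought N4-C7 would lag considerably, kept back by the two groups on C7 and by weak donor character at the nitrogen end.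

For the barrier, the forecaster judged partner A to be reactive, with a small orbital gap to partner B. It thought the acetyl group would lower the acceptor orbital further. Against that, the forecaster argued that the groups on C7 should add some cost. It assumed that bending the linear partner A would also have to be paid for. The forecaster concluded that the transition state should be early, since the forming bonds would still be long and the reaction strongly exothermic.

Now the saddle point, where the reacting atoms form a ring of five. The optimised structure has a single imaginary frequency of 244i cm-1, and the path has a single stage. The carbon end comes in with a C2-C3 distance of 2.25 Å at the transition state; the forecast of 2.20 Å for C2-C3 is 0.05 Å shorter than the calculated value and counts as a hit. The nitrogen end shows an N4-C7 distance of 2.90 Å. The forecast of 2.62 Å for N4-C7 is 0.28 Å shorter than the calculated value.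

How far have the bonds come at this point? The bond orders are of Wiberg's kind, in the IAO basis and the charges are IAO charges, at B3LYP-D3(BJ)/def2-SVP. For the forming pair, the bond order of C2-C3 at the transition state, 0.23, is larger than that of N4-C7, 0.07. C2-C3 has covered 23% of the way to its product bond order at the transition state, and N4-C7 has covered 8% of the way to its product bond order. The two forming bonds have made 15% of their change in bond order on average. Inside the two partners, the calculation has a bond order of 1.93 for C2-N6, a bond order of 1.68 for C3-C7 and a bond order of 1.53 for N4-N6. The blind forecast that the transition state would be early holds: the saddle point is early.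

Next, the orbitals and the charge. For the frontier orbitals, the gap from the HOMO of partner B to the LUMO of partner A at B3LYP-D3(BJ)/def2-SVP, 5.0 eV, is smaller than the gap from the HOMO of partner A to the LUMO of partner B at B3LYP-D3(BJ)/def2-SVP, 6.9 eV. Between the partners, partner A has taken up 0.12 e of charge at the transition state.

Last comes the energy. Energies are given in electronic energy at ωB97M-V/def2-TZVP//B3LYP-D3(BJ)/def2-SVP in the gas phase and a barrier is counted from the complex of the two partners, unless something else is named. For the step as a whole, the calculation gives a -68.7 kcal/mol reaction energy at ωB97M-V/def2-TZVP//B3LYP-D3(BJ)/def2-SVP in the gas phase, in electronic energy, between the minima at the two ends of the path. Then the climb to the saddle point: the barrier in electronic energy above the complex of the two partners in the gas phase, always with the saddle point and the minima on both sides as optimised at B3LYP-D3(BJ)/def2-SVP, comes to 6.7 kcal/mol at B3LYP-D3(BJ)/def2-SVP, 8.6 kcal/mol at M06-2X/6-31G(d), 6.5 kcal/mol at PBE0-D3(BJ)/def2-TZVP, 9.4 kcal/mol at ωB97X-D/def2-SVP and 9.1 kcal/mol at ωB97M-V/def2-TZVP. The blind forecast of 13.0 kcal/mol for the barrier in electronic energy above the complex of the two partners at ωB97M-V/def2-TZVP//B3LYP-D3(BJ)/def2-SVP in the gas phase lies 3.9 kcal/mol over the calculated value.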